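`C[N:9]1[CH:1]=[C:8](C2CCCC2)[C:4](=O)[C:6]1=[O:7]`

Let us write the two bonds on the board, N9-C6 and C6-C4, as they stand in the step we draw: `C[N:9]1[CH:1]=[C:8](C2CCCC2)[C:4](=O)[C:6]1=[O:7]>>C/[N:9]=[CH:1]/[C:8](C1CCCC1)=[C:4]=O.[C-:6]#[O+:7]`. Both break. They are neighbours in the five-membered ring of the reactant, and they meet at C6, the carbon that carries O7. With both bonds gone, C6 leaves with O7 and nothing else, and the ring is open. What remains is an open chain, with the methyl group on N9 and the cyclopentyl group on C8 in place and C4 still holding its oxygen. N9-C1 rises to a double bond, C8-C1 drops to a single bond, C4-C8 rises to a double bond, and C6-O7 rises to a triple bond. As drawn, from left to right, this step is a loss of carbon monoxide from a pyrrole-2,3-dione to an imidoylketene.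

Now we have the structures, and we have three questions to put beside them. How high does the saddle point of this step stand above the reactant? What is the reaction energy between the separate molecules? And how far does each number differ from one level to the next?

The saddle point and the minima on both sides are optimised at B3LYP-D3(BJ)/def2-SVP in the gas phase, and every other level we take up is a single point on that same set of structures. Unless the sentence names something else, read every energy as electronic energy at B3LYP-D3(BJ)/def2-SVP in the gas phase and every barrier as measured from the reactant at its lowest located minimum.

For the climb from the reactant to the saddle point, the calculation finds a 47.1 kcal/mol barrier above the reactant at its lowest located minimum, in electronic energy at B3LYP-D3(BJ)/def2-SVP in the gas phase. Between the two sides of the reaction we write down a 39.3 kcal/mol reaction energy between the separate, relaxed molecules of the two sides, in electronic energy at B3LYP-D3(BJ)/def2-SVP in the gas phase.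

We take B3LYP/6-31G(d) next, and the saddle point now carries a 43.8 kcal/mol barrier above the reactant at its lowest located minimum, in electronic energy at B3LYP/6-31G(d)//B3LYP-D3(BJ)/def2-SVP in the gas phase. Going from B3LYP-D3(BJ)/def2-SVP to B3LYP/6-31G(d)//B3LYP-D3(BJ)/def2-SVP, in electronic energy in the gas phase, lowers the barrier, counted from the reactant at its lowest located minimum, by 3.3 kcal/mol. On the same board, the two sides of the reaction are separated by a 32.8 kcal/mol reaction energy between the separate, relaxed molecules of the two sides, in electronic energy at B3LYP/6-31G(d)//B3LYP-D3(BJ)/def2-SVP in the gas phase.

Then comes M06-2X/6-31G(d), and here we note a 47.2 kcal/mol barrier above the reactant at its lowest located minimum, in electronic energy at M06-2X/6-31G(d)//B3LYP-D3(BJ)/def2-SVP in the gas phase. Going from B3LYP-D3(BJ)/def2-SVP to M06-2X/6-31G(d)//B3LYP-D3(BJ)/def2-SVP, in electronic energy in the gas phase, moves the barrier, counted from the reactant at its lowest located minimum, by 0.1 kcal/mol: the two values count as about the same. For the two sides, this column of the board holds a 34.5 kcal/mol reaction energy between the separate, relaxed molecules of the two sides, in electronic energy at M06-2X/6-31G(d)//B3LYP-D3(BJ)/def2-SVP in the gas phase.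

The last name on our list is ωB97M-V/def2-TZVP, and the saddle point takes a 45.3 kcal/mol barrier above the reactant at its lowest located minimum, in electronic energy at ωB97M-V/def2-TZVP//B3LYP-D3(BJ)/def2-SVP in the gas phase. Going from B3LYP-D3(BJ)/def2-SVP to ωB97M-V/def2-TZVP//B3LYP-D3(BJ)/def2-SVP, in electronic energy in the gas phase, lowers the barrier, counted from the reactant at its lowest located minimum, by 1.8 kcal/mol. We close the column with a 29.2 kcal/mol reaction energy between the separate, relaxed molecules of the two sides, in electronic energy at ωB97M-V/def2-TZVP//B3LYP-D3(BJ)/def2-SVP in the gas phase.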